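`C[c:6]1[n:7][n:1][n:3](-c2ccc(Cl)cc2)[n:5]1`

What happens to the barrier for losing dinitrogen from these tetrazoles when the group on N3 is changed?

Good question; start with the drawing, before any energy. Each reactant is a tetrazole, a five-membered ring of four nitrogens and one carbon. Take the 4-chlorophenyl member, `C[c:6]1[n:7][n:1][n:3](-c2ccc(Cl)cc2)[n:5]1`. C6 carries a methyl group, and that group is the same in all five members. N3 carries the ring that varies. Its neighbours in the tetrazole are N1 and N5, and N5 sits between N3 and C6.

Now look at the reaction itself: `C[c:6]1[n:7][n:1][n:3](-c2ccc(Cl)cc2)[n:5]1>>C[C:6]#[N+:5][N-:3]c1ccc(Cl)cc1.[N:7]#[N:1]`. Two bonds break, C6-N7 and N3-N1, in the same step. N7 and N1 leave as dinitrogen, `N#N`. The fragment left behind is `C[C:6]#[N+:5][N-:3]c1ccc(Cl)cc1`, with C6 and N5 joined by a triple bond as drawn and the varied ring still on N3.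

What differs between the members sits on that ring, directly attached to one of the breaking bonds. The members sort by what is drawn on it. The 4-chlorophenyl and 4-fluorophenyl members each have one halogen para to the carbon bonded to N3. The 3,5-difluorophenyl member has two fluorines, both meta to that carbon, and the pentafluorophenyl member has fluorine on all five remaining ring carbons. The 4-pyridyl member has no halogen, and a ring nitrogen stands para to the atom bonded to N3.

From these structures one would expect the ring on N3 to set the height of the barrier. The forecaster reasoned that charge should build on N3 as N3-N1 stretches, and that a ring withdrawing electrons more strongly would stabilise that charge and give a lower barrier. The forecaster judged that the pentafluorophenyl group would withdraw most strongly and would have the lowest barrier. The 4-pyridyl member was expected to come second, because the charge on N3 could spread onto its ring nitrogen. The 3,5-difluorophenyl member was expected to come third, because its two meta fluorines would withdraw with no donation back. The 4-chlorophenyl and 4-fluorophenyl members were expected to be mild cases, because each halogen would withdraw but also donate into the ring. The forecaster thought that fluorine would be the stronger donor and that chlorine would spread charge better, and that the 4-fluorophenyl member would have the highest barrier, with the 4-chlorophenyl member below it.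

Before any energy enters, one convention has to be fixed: energies are given in electronic energy at ωB97M-V/def2-TZVP//B3LYP-D3(BJ)/def2-SVP in the gas phase, unless something else is named, and a barrier is counted from the minimum at the reactant end of the path.

Next, the barriers themselves. The blind forecast that the barriers would rise in the order the pentafluorophenyl member, the 4-pyridyl member, the 3,5-difluorophenyl member, the 4-chlorophenyl member and the 4-fluorophenyl member holds as far as the calculation tells them apart: in rising order of the barrier in electronic energy above the minimum at the reactant end of the path at ωB97M-V/def2-TZVP//B3LYP-D3(BJ)/def2-SVP in the gas phase: the pentafluorophenyl member, 40.6 kcal/mol; the 3,5-difluorophenyl member, 44.9 kcal/mol, and the 4-pyridyl member, 44.9 kcal/mol, about the same; the 4-chlorophenyl member, 46.3 kcal/mol, and the 4-fluorophenyl member, 46.8 kcal/mol, about the same. Those five values span a range of 6.2 kcal/mol between the lowest and the highest value of the barrier in electronic energy above the minimum at the reactant end of the path at ωB97M-V/def2-TZVP//B3LYP-D3(BJ)/def2-SVP in the gas phase in the series.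

Now take the energy change of the whole step, from each tetrazole to its two products. In rising order of the reaction energy in electronic energy between the minima at the two ends of the path at ωB97M-V/def2-TZVP//B3LYP-D3(BJ)/def2-SVP in the gas phase: the pentafluorophenyl member, 13.2 kcal/mol; the 4-pyridyl member, 17.4 kcal/mol, and the 3,5-difluorophenyl member, 17.7 kcal/mol, about the same; the 4-chlorophenyl member, 19.8 kcal/mol; the 4-fluorophenyl member, 21.1 kcal/mol.

Does the reaction energy go along with the barrier here?

Among the five members, in every pair that differs in both, the lower barrier in electronic energy above the minimum at the reactant end of the path at ωB97M-V/def2-TZVP//B3LYP-D3(BJ)/def2-SVP in the gas phase goes with the lower reaction energy between the minima at the two ends of the path.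

Now the transition states. The bond orders are of Wiberg's kind, in the IAO basis, at B3LYP-D3(BJ)/def2-SVP. The transition state is late in all five members.

Begin with one of the two breaking bonds. The calculation has C6-N7 measuring 1.76 Å at the transition state of the pentafluorophenyl member, next to C6-N7 measuring 1.77 Å at the transition state of the 4-pyridyl member and C6-N7 measuring 1.77 Å at the transition state of the 3,5-difluorophenyl member. For the two members with a para halogen, the optimised structures have C6-N7 measuring 1.78 Å at the transition state of the 4-fluorophenyl member and C6-N7 measuring 1.78 Å at the transition state of the 4-chlorophenyl member.

How far has each breaking bond come in bond order? Take two members side by side. C6-N7 has made 59% of its change in bond order at the transition state of the pentafluorophenyl member, and N3-N1 has made 76% of its change in bond order. Then C6-N7 has made 60% of its change in bond order at the transition state of the 4-fluorophenyl member, and N3-N1 has made 77% of its change in bond order. On average the two breaking bonds stand at 67% of their change in bond order at the transition state of the pentafluorophenyl member, and on average the two breaking bonds stand at 68% of their change in bond order at the transition state of the 4-fluorophenyl member.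

How evenly do the two bonds change? The calculation reports a synchronicity of 0.87 at the transition state of the pentafluorophenyl member, beside a synchronicity of 0.88 at the transition state of the 4-fluorophenyl member and a synchronicity of 0.88 at the transition state of the 4-pyridyl member.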